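`C[C@:2]1([C:8](=O)c2ccc(Br)cc2)[CH:9]=[CH:7][CH:6]=[CH:3]1`

As drawn, the ring carbon C2 carries a methyl group and an aroyl group, and it has no hydrogen. The carbonyl carbon of that aroyl group is C8, which also bears a bromophenyl ring. The ring around C2 has five carbon atoms. The ring neighbours of C2 are C3 and C9; C3 is double-bonded to C6, and C9 is double-bonded to C7. The reaction as drawn is `C[C@:2]1([C:8](=O)c2ccc(Br)cc2)[CH:9]=[CH:7][CH:6]=[CH:3]1>>C[C:2]1=[CH:3][CH:6]=[CH:7][C@@H:9]1[C:8](=O)c1ccc(Br)cc1`. On the right, C8 sits on C9, which now carries a hydrogen, and the methyl group stays on C2. C8-C9 forms and C8-C2 breaks. In the same step C2-C3 rises to a double bond, and C7-C6 rises to a double bond. C9-C7 drops to a single bond, and C6-C3 drops to a single bond.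

The step drawn here, read from left to right, is a [1,5]-sigmatropic shift of an acyl group around a cyclopentadiene ring.

The forecaster reasoned that a carbonyl carbon should migrate well. The forecaster pictured C8 bridged between C2 and C9, with partial bonds to both at once. The forecaster expected the empty antibonding orbital of the carbonyl group to interact with the ring in that bridged arrangement. That bridging should lower the barrier below what a simple alkyl group would need. It should also give one stage with a single transition state. Bridged in this way, C8 should change its two bonds in concert. The forecaster expected a mildly downhill step, since the ring would gain a trisubstituted alkene. A step of that kind should keep the transition state roughly midway along the path.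

In what follows, the level is B3LYP-D3(BJ)/def2-SVP in the gas phase and the energies are given in electronic energy, unless something else is named; a barrier is counted from the minimum at the reactant end of the path. Throughout, the bond orders are of Wiberg's kind, in the IAO basis.

The atoms to watch are C8, C9 and C2. 24% into the stretch of the path in which the bonds change, the electronic energy at B3LYP-D3(BJ)/def2-SVP in the gas phase stands at 9.7 kcal/mol above the minimum at the reactant end of the path; C8-C9 is 2.19 Å long (bond order 0.11), C8-C2 is 1.60 Å long (0.83).

Where does the transition state lie? The transition state comes at 50% of the stretch of the path in which the bonds change. The blind forecast that the transition state would be central holds: judged by how far the bond changes have come, the transition state is central.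

And how do C8-C9 and C8-C2 stand at that point? 50% into the stretch of the path in which the bonds change, the electronic energy at B3LYP-D3(BJ)/def2-SVP in the gas phase stands at 21.0 kcal/mol above the minimum at the reactant end of the path; C8-C9 is 1.90 Å long (bond order 0.43), C8-C2 is 1.90 Å long (0.44).

How high is the climb? The climb comes out as a barrier of 21.0 kcal/mol in electronic energy above the minimum at the reactant end of the path at B3LYP-D3(BJ)/def2-SVP in the gas phase, beside a barrier of 22.4 kcal/mol in electronic energy above the minimum at the reactant end of the path at ωB97M-V/def2-TZVP//B3LYP-D3(BJ)/def2-SVP in the gas phase. The blind forecast of 21.0 kcal/mol for the barrier in electronic energy above the minimum at the reactant end of the path at B3LYP-D3(BJ)/def2-SVP in the gas phase is exactly the calculated value and counts as a hit.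

Do C8-C9 and C8-C2 change together or one after the other? C8-C9 reaches half of its change at 52% of the stretch of the path in which the bonds change, and C8-C2 reaches half of its change at 49% of that stretch. The blind forecast that the two bonds would change together along the path is left without a verdict here. As for the shape of the path, the forecast that the path would run in one stage holds: along the path the bonds change in one stage.

Beyond the saddle point, C8, C9 and C2 are again the atoms to look at. 98% into the stretch of the path in which the bonds change, the electronic energy at B3LYP-D3(BJ)/def2-SVP in the gas phase stands at 3.5 kcal/mol above the minimum at the reactant end of the path; C8-C9 is 1.56 Å long (bond order 0.90), C8-C2 is 2.33 Å long (0.06).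

At 98% of that stretch the path is not yet at its end: the energy there lies 8.4 kcal/mol above the minimum at the product end of the path. The calculation gives a -4.9 kcal/mol reaction energy in electronic energy between the minima at the two ends of the path at B3LYP-D3(BJ)/def2-SVP in the gas phase.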